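The 3-chlorophenyl member is drawn as `O=c1o[cH:2][cH:4][cH:1][cH:9]1.Clc1cccc([CH:5]=[CH2:7])c1>>O=C1O[C@@H:2]2[CH:4]=[CH:1][C@H:9]1[C@@H:5](c1cccc(Cl)c1)[CH2:7]2`, and the cyclopropyl member is drawn as `O=c1o[cH:2][cH:4][cH:1][cH:9]1.C1CC1[CH:5]=[CH2:7]>>O=C1O[C@@H:2]2[CH:4]=[CH:1][C@H:9]1[C@@H:5](C1CC1)[CH2:7]2`. One class holds both reactions shown: taken from left to right as drawn, either one is a Diels-Alder reaction of a 2-pyrone with an alkene. The 3-chlorophenyl member and the cyclopropyl member both start from the same six-membered ring of five carbons and one oxygen. A carbonyl carbon stands next to that oxygen, C2 stands on the oxygen's other side, and C9 is bonded to the carbonyl carbon. Each left-hand side also holds a separate alkene, in which C5 is double-bonded to the methylene end C7. Each right-hand side is one bicyclic molecule, with two bonds that the left-hand side does not have: C9-C5 and C2-C7. In the ring, C9-C1 and C4-C2 drop to single bonds, and C1-C4 rises to a double bond. The alkene's C5-C7 drops to a single bond. On the right-hand side, C2 and C9 are bridgeheads joined by three two-atom bridges: C4 and C1; the ring oxygen and the carbonyl carbon; C7 and C5. The one group that is changed is the substituent on C5: a 3-chlorophenyl group in the 3-chlorophenyl member, a cyclopropyl group in the cyclopropyl member. On both sides it sits directly on C5, an atom whose bonds change. On the left-hand side C5 is an alkene carbon; on the right-hand side it is bonded to C9 and C7. The chlorine of the 3-chlorophenyl group stands on a ring carbon two bonds from the one attached to C5. One definition serves both members: right-hand side less left-hand side, taken between the separate, relaxed molecules of the two sides; lower means more negative or less positive, and a lower member is named only where the two differ by more than 1.0 kcal/mol; the four numbers rest on the structures optimised at B3LYP-D3(BJ)/def2-SVP; gas phase and electronic energy are common to the four reaction energies. The 3-chlorophenyl member's reaction energy at B3LYP-D3(BJ)/def2-SVP amounts to -23.6 kcal/mol, the cyclopropyl member's to -25.6 kcal/mol; the two differ by 2.0 kcal/mol, with the cyclopropyl member the lower. For the reaction energy at B3LYP-D3(BJ)/def2-TZVP the calculation returns -17.5 kcal/mol for the 3-chlorophenyl member and -19.3 kcal/mol for the cyclopropyl member: a difference of 1.8 kcal/mol, and the cyclopropyl member lies lower. On paper, the cyclopropyl member's reaction forwards and the 3-chlorophenyl member's backwards add up to an exchange, whose energy is the cyclopropyl member's reaction energy less the 3-chlorophenyl member's. The step from B3LYP-D3(BJ)/def2-SVP to B3LYP-D3(BJ)/def2-TZVP changes the reaction energy of the 3-chlorophenyl member by +6.1 kcal/mol and that of the cyclopropyl member by +6.3 kcal/mol; the difference was -2.0 kcal/mol and becomes -1.8 kcal/mol: a change of 0.2 kcal/mol. For 178 pairs from 125 reactions of the class, 0.4 kcal/mol is the median size of a difference's change, 6.5 kcal/mol that of a reaction energy's shift; in eight pairs out of ten the change is 0.8 kcal/mol or less; of 124 pairs with a lower member at B3LYP-D3(BJ)/def2-SVP, that member is still the lower at B3LYP-D3(BJ)/def2-TZVP in 114, the other one in none, and the call is too close in 10; this pair is part of that count. Given a further pair from this class, carry the difference at B3LYP-D3(BJ)/def2-SVP over unchanged; eight times out of ten the difference at B3LYP-D3(BJ)/def2-TZVP lies within 0.8 kcal/mol of that; in 114 of the 124 ranked pairs the lower member stays the same; the 0.4 kcal/mol of a difference compares with 6.5 kcal/mol for a reaction energy on its own: at least double; what is measured is the change of level, not the error of either level. The rule, applied to this pair, misses by 0.2 kcal/mol, within the 0.8 kcal/mol allowed; at B3LYP-D3(BJ)/def2-SVP as at B3LYP-D3(BJ)/def2-TZVP, the lower reaction energy belongs to the cyclopropyl member.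

How often such an estimate holds was counted on some computed cases of the class; for further cases it may hold less often.

On the same geometries the more reliable ωB97M-V/def2-TZVP gives reaction energies of -29.2 kcal/mol for the 3-chlorophenyl member and -30.7 kcal/mol for the cyclopropyl member.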